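`C[C:5](=[O:3])[N:2](C)[Si:6](C)(C)c1ccoc1>>C/[C:5]([O:3][Si:6](C)(C)c1ccoc1)=[N:2]\C`

`C[C:5](=[O:3])[N:2](C)[Si:6](C)(C)C(F)(F)F>>C/[C:5]([O:3][Si:6](C)(C)C(F)(F)F)=[N:2]\C`

The two reactions shown share their class: either one, taken from left to right as drawn, is a 1,3-shift of a silyl group from nitrogen to oxygen.

The single change between the two structures is the group on Si6: a 3-furyl group in the 3-furyl member, a trifluoromethyl group in the trifluoromethyl member. The 3-furyl group is a five-membered ring of four carbons and one oxygen, bonded to Si6 through a ring carbon that is one atom removed from the ring oxygen; the trifluoromethyl group is bonded to Si6 through its carbon, which carries three fluorines. On the left-hand side of each reaction stands one neutral molecule: C5 bears a methyl group, a double bond to O3 and a single bond to N2, while N2 bears a methyl group and Si6, and Si6 bears two methyl groups and the varied group. On the right-hand side stands one neutral molecule made of the same atoms. It has the Si6-O3 bond, which the left-hand side lacks, and the Si6-N2 bond is gone. N2-C5 rises to a double bond and C5-O3 drops to a single bond. The varied group sits on Si6 on both sides, directly on an atom whose bonds change; it is bonded to neither N2 nor O3.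

Reaction energies are ranked with their signs, the more negative being the lower, and not ranked at 1.0 kcal/mol or less apart; only the medium changes; the reaction energies stay electronic and at B3LYP-D3(BJ)/def2-SVP; both reaction energies are defined alike: the difference between the reactant and the product, each at its lowest located minimum, with the left-hand side subtracted; reactants and products keep their gas-phase structures, and the solvent model is applied to these in a single-point calculation.

The 3-furyl member has a reaction energy of 4.6 kcal/mol in the gas phase, the trifluoromethyl member one of 6.2 kcal/mol; the difference comes to 1.6 kcal/mol, and the lower value belongs to the 3-furyl member.

Taken in a conductor-like polarizable continuum model of acetonitrile, the reaction energy is 6.6 kcal/mol in the 3-furyl member's case and 7.2 kcal/mol in the trifluoromethyl member's: too close to call, the difference being 0.6 kcal/mol.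

The difference, the trifluoromethyl member's reaction energy less the 3-furyl member's, is itself a reaction energy: that of a formal exchange, the trifluoromethyl member's reaction run forwards and the 3-furyl member's run backwards.

The shifts from the gas phase to the conductor-like model of acetonitrile are +2.0 kcal/mol (the 3-furyl member) and +1.0 kcal/mol (the trifluoromethyl member); with its sign, the difference is +1.6 kcal/mol before and +0.6 kcal/mol after the change, 1.0 kcal/mol apart.

The count for this class covers 216 pairs built from 160 reactions: the median shift of a reaction energy is 2.0 kcal/mol in size, the median change of a difference 0.4 kcal/mol; eight in ten differences change by 0.6 kcal/mol or less; for the 95 pairs that can be ranked in the gas phase, the ranking in the conductor-like model of acetonitrile is the same in 68, reversed in none and too close to call in 27; this pair was itself counted for the class.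

Given a further pair from this class, carry the difference in the gas phase over unchanged; eight times out of ten the difference in the conductor-like model of acetonitrile lies within 0.6 kcal/mol of that; of the 95 ranked pairs the ranking survives in 68; for a single reaction energy the median shift is 2.0 kcal/mol: at least twice a difference's 0.4 kcal/mol; the counts compare one setting with the other and give no verdict on the continuum model.

Held against that rule, this pair's difference changes by 1.0 kcal/mol, outside the rule's 0.6 kcal/mol; the 3-furyl member lies lower in the gas phase, while in the conductor-like model of acetonitrile no lower member can be named.

How often such an estimate holds was counted on some computed cases of the class; for further cases it may hold less often.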